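A: The forecaster could see the structures, the bonds that change, the level, the medium and the question, and it could see no number of the calculation. The step as drawn: `N#C[C:3]1=[C:5](C#N)[C@@:4]2(c3c(F)c(F)c(F)c(F)c3F)[CH:6]=[CH:11][C@@H:1]1[CH2:10][CH2:8]2>>N#C[c:3]1[c:5](C#N)[c:4](-c2c(F)c(F)c(F)c(F)c2F)[cH:6][cH:11][cH:1]1.[CH2:10]=[CH2:8]`

B: Name it, then read me the reactant.

A: As drawn, from left to right, this step is a retro-Diels-Alder loss of an alkene from a bicyclooctadiene to an arene.

A: The six-membered ring holds C1, C3, C5, C4, C6 and C11, with double bonds at C3-C5 and C11-C6. A cyano group stands on C3 and another on C5. C1 and C4 are the bridgeheads, and a two-carbon bridge joins them through C10 and C8. C1 carries a hydrogen, while C4 carries the pentafluorophenyl group.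

B: And what has to change?

A: Two bonds break, C4-C8 and C1-C10. C10-C8 rises to a double bond and leaves as the alkene, and the six ring carbons become the arene.

B: How did the forecaster approach the barrier?

A: The forecaster reasoned from the barrier of parent extrusions from such bicyclic dienes. It thought the two cyano groups and the aryl group at the bridgehead should lower that barrier by stabilising the loosening bonds and the emerging ring.

B: Were the two breaking bonds equal in its eyes?

A: The forecaster judged them unequal. It reasoned that the pentafluorophenyl group could delocalize electron density developing at C4. It expected C4-C8 to be stretched further than C1-C10 at the saddle point, and it guessed a definite length for each.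

B: And the look of the saddle point?

A: The forecaster concluded that the transition state would be central, since both bonds should be substantially stretched before the new ring could pay anything back.

B: Now the calculation. What convention do the energies follow?

A: What follows is electronic energy at ωB97M-V/def2-TZVP on geometries from B3LYP-D3(BJ)/def2-SVP in the gas phase wherever nothing else is named, with each barrier counted from the reactant at its lowest located minimum.

B: Where do the two ends of the step stand?

A: For the whole step the calculation returns a reaction energy in electronic energy between the separate, relaxed molecules of the two sides at ωB97M-V/def2-TZVP//B3LYP-D3(BJ)/def2-SVP in the gas phase that comes to 2.9 kcal/mol.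

B: How many humps lie between them?

A: The path runs in one stage.

B: Does a solvent model move the climb?

A: Going from the gas phase to the SMD (solvation model based on density) continuum model of toluene at B3LYP-D3(BJ)/def2-SVP, in electronic energy, moves the barrier, counted from the reactant at its lowest located minimum, by 0.1 kcal/mol, which counts as about the same. Also, going from the gas phase to the SMD (solvation model based on density) continuum model of acetonitrile at B3LYP-D3(BJ)/def2-SVP, in electronic energy, moves the barrier, counted from the reactant at its lowest located minimum, by 0.3 kcal/mol, which counts as about the same.

B: And the barrier itself?

A: In the calculation, the barrier in electronic energy above the reactant at its lowest located minimum in the gas phase, always with the saddle point and the minima on both sides as optimised at B3LYP-D3(BJ)/def2-SVP, comes to 28.6 kcal/mol at B3LYP-D3(BJ)/def2-SVP, 28.2 kcal/mol at B3LYP-D3(BJ)/6-31G(d), 34.2 kcal/mol at M06-2X/6-31G(d), 36.0 kcal/mol at ωB97X-D/def2-TZVP and 36.2 kcal/mol at ωB97M-V/def2-TZVP. The blind forecast of 33.0 kcal/mol for the barrier in electronic energy above the reactant at its lowest located minimum at ωB97M-V/def2-TZVP//B3LYP-D3(BJ)/def2-SVP in the gas phase was 3.2 kcal/mol too low.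

B: On to the lengths, starting with the bond at C4.

A: The optimised structures have C4-C8 measuring 1.59 Å at the reactant end of the path and C4-C8 measuring 2.24 Å at the transition state. The forecast of 2.35 Å for C4-C8 was 0.11 Å too long, which counts as a hit.

B: And the bond at C1?

A: Along the same path stand C1-C10 measuring 1.57 Å at the reactant end of the path and C1-C10 measuring 1.99 Å at the transition state. The forecast of 2.15 Å for C1-C10 was 0.16 Å too long. Set side by side, C1-C10 at the transition state, 1.99 Å, is shorter than C4-C8, 2.24 Å.

B: What do the bonds look like beyond their lengths?

A: The bond orders are of Wiberg's kind, in the IAO basis and the charges are IAO charges, at B3LYP-D3(BJ)/def2-SVP. The saddle point shows C4-C8 with a bond order of 0.41 at the transition state and C1-C10 with a bond order of 0.52. The ring bonds drawn single in the reactant show C4-C5 with a bond order of 1.16 and C4-C6 with a bond order of 1.19. Next stand C3-C1 with a bond order of 1.15 and C1-C11 with a bond order of 1.18. The two ring bonds drawn double there show C5-C3 with a bond order of 1.48 and C11-C6 with a bond order of 1.68. The bridge has C10-C8 with a bond order of 1.41.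

B: And the charges at the bridgeheads?

A: One bridgehead has C4 with a charge of 0.03 e at the reactant end of the path and C4 with a charge of 0.02 e at the transition state. The other has C1 with a charge of -0.11 e at the reactant end of the path and C1 with a charge of -0.09 e at the transition state.

B: How far have the two breaking bonds come?

A: C4-C8 has covered 56% of the way to its product bond order. C1-C10 has covered 45% of the way to its product bond order. On average the two breaking bonds stand at 51% of their change in bond order. The calculation adds a synchronicity of 0.90 at the transition state. The blind forecast that the transition state would be central holds: the saddle point is central.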